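`N#C[C@H:5]1C[CH2:6][NH:8]1>>[H][H].[N-]=C=[C:5]1C[CH+:6][NH:8]1` Which of the atoms in this four-membered ring, the ring nitrogen, the ring carbons or the two departing hydrogens, becomes more negative on the way to the transition state?

The reactant `N#C[C@H:5]1C[CH2:6][NH:8]1` is a saturated ring of one nitrogen and three carbons, with a cyano group on one of the carbons next to the nitrogen. The products are dihydrogen, `[H][H]`, and the ring `[N-]=C=[C:5]1C[CH+:6][NH:8]1`, drawn with a formal negative charge on the terminal nitrogen and a formal positive charge on a ring carbon. One bond forms, H5-H6, and two bonds break, C6-H6 and C5-H5. In the calculation, at the product end of the path the product molecules lie side by side in one complex.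

In e, and in the order reactant end of the path, transition state, product end, the named atoms bear these IAO charges, at B3LYP-D3(BJ)/def2-SVP: C6 -0.13, -0.10, -0.12; H6 0.11, -0.03, -0.02; H5 0.13, -0.01, 0.01; C5 -0.02, -0.04, -0.10; N8 -0.40, -0.20, -0.11. H5 is the hydrogen on the ring carbon that carries the cyano group, and H6 is one hydrogen of the methylene group on the other side of the ring nitrogen; the two largest shifts toward negative charge among the named atoms on the way to the transition state are H5's and H6's: 0.14 e and 0.14 e. N8 is the ring nitrogen, which bears a hydrogen of its own and is joined to both carbons that give up a hydrogen; the largest shift toward positive charge among the named atoms on the way to the transition state is N8's: 0.20 e. N8 is no end of C6-H6 or C5-H5, yet it sits next to each of them, being bonded to C6 and to C5. For the ring atoms and the two hydrogens as a set, by the transition state the larger part of the shift in charge on the named atoms has taken place.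

Bond by bond, the Wiberg order (IAO basis, at B3LYP-D3(BJ)/def2-SVP) at these three places: H5-H6 0.00, 0.58, 0.98; C6-H6 0.95, 0.34, 0.01; C5-H5 0.91, 0.31, 0.01; C6-N8 1.01, 1.29, 1.45. Over the bonds that form or break (H5-H6, C6-H6 and C5-H5), and not over those that only change their order, the synchronicity at the transition state comes to 0.96; at 1 all of them would have gone through the same share of their change in bond order. The two carbon ends, C6 and C5, lie across the ring from one another with the nitrogen between them, and the two hydrogens leave these carbons as one molecule; in the mode that belongs to the single imaginary frequency of 948i cm-1 at the transition state, C6-H6 and C5-H5 have the largest shares of the stretching of the three forming and breaking bonds: 43% and 39%. For the release of dihydrogen from the ring the calculation gives a barrier of 78.0 kcal/mol in electronic energy above the minimum at the reactant end of the path at ωB97M-V/def2-TZVP//B3LYP-D3(BJ)/def2-SVP in the gas phase.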